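The discussion starts at the reactant end of the path, where each partner still has every bond as drawn. The reaction is `C/[N+:4]([CH2-:1])=[CH:9]/[C:8](C)=O.COC(=O)O[CH:7]=[CH2:6]>>COC(=O)O[C@@H:7]1[C@H:9]([C:8](C)=O)[N:4](C)[CH2:1][CH2:6]1`. The step drawn here, read from left to right, is a 1,3-dipolar cycloaddition of an azomethine ylide to an alkene.

One partner, `C/[N+:4]([CH2-:1])=[CH:9]/[C:8](C)=O`, is the azomethine ylide. N4 is its middle atom: it bears a positive formal charge, a methyl group, a double bond to C9 and a single bond to C1, and C1 is a methylene carbon with a negative formal charge. C9 bears one hydrogen and the carbonyl carbon C8, which carries a methyl group and the carbonyl oxygen. The other partner, `COC(=O)O[CH:7]=[CH2:6]`, is the alkene: C7 bears one hydrogen and the oxygen of the methoxycarbonyloxy group, and it is double-bonded to the terminal methylene carbon C6. Each new bond joins one end of the ylide to one end of the alkene: C1 meets C6, and C9 meets C7. Two bonds form, C9-C7 and C1-C6, and C7-C6 and N4-C9 each drop to a single bond. The product is `COC(=O)O[C@@H:7]1[C@H:9]([C:8](C)=O)[N:4](C)[CH2:1][CH2:6]1`. It contains a five-membered ring with one nitrogen atom in it. The transition state on this path has the exo shape, with the methoxycarbonyloxy group as reference, and it is s-cis at the non-reacting carbonyl group on C9.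

What the structures leave open is the course of the two new bonds and the place of the transition state on the way. Two conventions apply from here on. The setting, unless another is named: electronic energy, B3LYP-D3(BJ)/def2-SVP, the gas phase, with a barrier measured from the complex of the two partners. The charges are IAO charges and the bond orders are of Wiberg's kind, in the IAO basis.

The atoms to watch are C1 and C6 on one side, C9 and C7 on the other. Once 25% of the stretch of the path in which the bonds change lies behind, the electronic energy at B3LYP-D3(BJ)/def2-SVP in the gas phase has come to 6.9 kcal/mol above the complex of the two partners; C9-C7 measures 2.80 Å (bond order 0.12), C1-C6 measures 2.28 Å (0.26).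

Where on the path does the transition state lie? 35% of the stretch of the path in which the bonds change lies before the transition state. How high is it? The calculation gives an 8.0 kcal/mol barrier at B3LYP-D3(BJ)/def2-SVP in the gas phase, in electronic energy, above the complex of the two partners. Beside it stands an 11.8 kcal/mol barrier at ωB97M-V/def2-TZVP//B3LYP-D3(BJ)/def2-SVP in the gas phase, in electronic energy, above the complex of the two partners.

How far have the two forming bonds changed at that place? The two forming bonds have made 32% of their change in bond order at the transition state, on average: by that measure (under 40% early, over 60% late) it is early; where it lies on the way, in per cent of the stretch, is another measure. Which of the two is further along there? At the transition state, C1-C6 is further along than C9-C7.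

Do the two bonds change together or one after the other? Along the path C1-C6 changes before C9-C7. In figures, C1-C6 is half changed at 38% of the stretch of the path in which the bonds change, and C9-C7 is half changed at 64% of that stretch.

The atoms to read once again are C9 and C7, with C1 and C6 beside them. Once 99% of the stretch of the path in which the bonds change lies behind, the electronic energy at B3LYP-D3(BJ)/def2-SVP in the gas phase has come to 28.4 kcal/mol below the complex of the two partners; C9-C7 measures 1.74 Å (bond order 0.85), C1-C6 measures 1.55 Å (0.98).

From the point at 99% of that stretch the energy has 9.2 kcal/mol yet to fall to the minimum at the product end of the path. For the step as a whole there is a -37.6 kcal/mol reaction energy at B3LYP-D3(BJ)/def2-SVP in the gas phase, in electronic energy, between the minima at the two ends of the path. For steps of this kind the more reliable ωB97M-V/def2-TZVP puts the reaction energy about 9 kcal/mol lower than B3LYP-D3(BJ)/def2-SVP does, which would make it about -47 kcal/mol for this step.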